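What could the forecaster see? Only the drawn structures, the bonds that change, the method and the question. No number from the calculation. I put myself in the same seat.

The reactant is `C[C@H:4]1[O:8][C@H:3]1CO`. A three-membered ring of C3, C4 and O8. C4 carries a methyl group. C3 carries a hydroxymethyl group and H3. The product is `C[CH2:4][O+:8]=[C-:3]CO`, an open chain. I read off the changes. C3-H3 breaks. C4-H3 forms. C4-C3 breaks. In the drawing O8-C3 rises to a double bond, with a formal plus on O8 and a formal minus on C3. H3, C3 and C4 make up the reacting ring of three atoms. No second molecule takes part.

Now the forecast. The forecaster reasoned that the product is a carbene-like species, held up mainly by a lone pair of O8. It reasoned that opening the ring would not pay for the two ordinary bonds given up. The forecaster expected a costly product and therefore a late transition state. For C4-C3 it expected a bond essentially severed, but it thought the gap should stay limited because H3 must still bridge the two carbons. The forecaster expected H3 to sit much closer to C4, with C3-H3 clearly stretched. The barrier should exceed that of an ordinary rearrangement of such a ring to a carbonyl compound, the forecaster argued, because the destination is a carbene.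

Now the calculation. I start with geometry. The ring bond begins as C4-C3 at 1.47 Å at the reactant end of the path, and the migrating hydrogen begins as C3-H3 at 1.10 Å. At the saddle point the calculation gives lengths of 1.25 Å for C4-H3 and 1.40 Å for C3-H3 and 1.85 Å for C4-C3 at the transition state.

How far have the bonds changed there? I fix the terms once: charges are IAO charges and bond orders are Wiberg bond orders in the IAO basis, at B3LYP-D3(BJ)/def2-SVP. The calculation gives C4-H3 with a bond order of 0.52 at the transition state and C3-H3 with a bond order of 0.37. The ring bond stands as C4-C3 with a bond order of 0.45. As an overall figure, on average the three forming and breaking bonds stand at 58% of their change in bond order. On the shape of the path, along the path the bonds change in one stage.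

Next the energy. The convention comes once: unless something else is named, an energy here is an electronic energy at ωB97M-V/def2-TZVP on geometries from B3LYP-D3(BJ)/def2-SVP in the gas phase, and a barrier is counted from the minimum at the reactant end of the path. The calculation gives a barrier of 74.9 kcal/mol in electronic energy above the minimum at the reactant end of the path at ωB97M-V/def2-TZVP//B3LYP-D3(BJ)/def2-SVP in the gas phase. For the far end it gives a reaction energy of 41.9 kcal/mol in electronic energy between the minima at the two ends of the path at ωB97M-V/def2-TZVP//B3LYP-D3(BJ)/def2-SVP in the gas phase.

Now I go guess by guess. On the ring bond: the blind forecast of 2.00 Å for C4-C3 at the transition state came out 0.15 Å too long, which counts as a hit. On the bond that H3 leaves: the forecast of 1.35 Å for C3-H3 came out 0.05 Å too short, which counts as a hit. On where the saddle point lies along the path: the blind forecast that the transition state would be late does not hold: the transition state is central. On the height: the blind forecast of 62.0 kcal/mol for the barrier in electronic energy above the minimum at the reactant end of the path at ωB97M-V/def2-TZVP//B3LYP-D3(BJ)/def2-SVP in the gas phase came out 12.9 kcal/mol too low.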